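`O=C1COc2c[c:4]([Br:3])ccc2N1C[C@@H]1CCCO1.[Cu:2]<-1(<-[n]2ccccc2-c2cccc[n]12)[N:1]1CCCC1=O`

I look first at the groups next to Cu2. Here is the step: `O=C1COc2c[c:4]([Br:3])ccc2N1C[C@@H]1CCCO1.[Cu:2]<-1(<-[n]2ccccc2-c2cccc[n]12)[N:1]1CCCC1=O>>[Cu:2]<-1([Br:3])([c:4]2cc3OCC(N(c3cc2)C[C@H]2OCCC2)=O)(<-[n]2c(cccc2)-c2cccc[n]21)[N:1]1C(=O)CCC1`. The ligands of Cu2 at the start include bipyridine and a deprotonated pyrrolidinone. The pyrrolidinone sits on Cu2 through N1. Arrows in the drawing mark ligands that give both electrons of the bond. Both bipyridine nitrogens carry that mark, and N1 lacks it. Now the other partner. Its aryl ring holds Br3 on C4. A lactam ring with an ether oxygen is fused to that aryl ring. A saturated oxygen ring hangs from the lactam nitrogen through a methylene link. The two molecules make up one complex at the start. At the start the aryl halide lies beside the complex and is not bound to Cu2, so the barrier holds its whole approach. The change drawn is an oxidative addition of an aryl halide to a neutral copper complex. As the drawing has it, Cu2-C4 and Cu2-Br3 form, and C4-Br3 breaks. OrbMol v2 (a neural network potential) supplied both energies and geometries. All three points were computed with paired spins, as a singlet.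

The forecaster had the structures, the type of step, the method and a remark on the start, and no number. The forecaster took the metal for copper with a filled d shell, held by a fair but not strong donor at N1, and judged that copper resisted further oxidation, which pointed to a high barrier and an uphill step. It saw little help in the aryl partner, whose ring nitrogen was acylated and whose ether oxygen stood meta to C4, leaving a slightly poor acceptor for the carbon-bromine antibonding orbital. It judged the saturated oxygen ring remote, adding only dispersion to the starting contact, and with no ortho groups at C4 it gave sterics a minor role. It pictured a concerted insertion of the metal into the carbon-bromine bond. It took the product for a crowded species whose strong aryl bond did not repay the charge separation and the lost filled shell. The forecaster reasoned from the uphill character that the saddle point came late, with the bond from copper to carbon almost formed and the bond to bromine stretched well past its normal length.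

Now the calculation. What does the breaking bond do? C4-Br3 runs from 1.90 Å in the reactant form to 2.24 Å at the saddle and to 2.92 Å in the product form. The guess for C4-Br3 in the transition state, 2.18 Å, proved 0.06 Å too short. How does the metal take up the carbon? Cu2-C4 moves from 2.06 Å at the saddle point to 1.90 Å in the product form. The guess for Cu2-C4 in the transition state, 1.97 Å, lay 0.09 Å too short. And the bromide on the metal? Cu2-Br3 goes from 2.37 Å in the transition structure to 2.30 Å in the product form. I check the amidate too. Cu2-N1 passes from 1.95 Å at the saddle point to 1.89 Å in the product form. Then I turn to the angles. The angle C4-Cu2-Br3 is 60° at the saddle and 87° in the product form, and the angle N1-Cu2-C4 is 94° in the transition structure and 84° in the product form. Next come the energies. OrbMol v2 approximates ωB97M-V/def2-TZVPD; a small network trained at that level on like steps corrected its electronic energies. Zero-point energy is left out of the electronic energies. The scale is gas-phase electronic energy, from the starting minimum. I find a climb of 23.4 kcal/mol to the saddle point. One arrangement and conformer of the partners was followed, and a lower one is not ruled out. The guess for the barrier, 32.0 kcal/mol, turned out 8.6 kcal/mol too high. What about the end of the step? Counted from the start, the final form is 15.9 kcal/mol higher. I also note a return barrier of 7.5 kcal/mol. The guess for end minus start, 13.0 kcal/mol, ended up 2.9 kcal/mol too low. At the end of this step one nitrogen of the chelating ligand is held only loosely by copper.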